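Which molecules stand on the two sides of `c1ccc(OC[C@@:6]2([F:5])[N:3]=[N:2]2)cc1>>c1ccc(OC[C:6][F:5])cc1.[N:3]#[N:2]`, and which bonds between its labelled atoms are gone or new?

C6 carries F5 and a methylene group, whose oxygen links it to an unsubstituted phenyl ring, and C6 is bonded to both N2 and N3. As drawn, from left to right, this step is a loss of dinitrogen from a diazirine to a carbene.

The left side is a single molecule, `[F:5][C:6]1(COc2ccccc2)[N:3]=[N:2]1`. Its diazirine ring has three atoms, one carbon and two nitrogens. C6 is the ring carbon, while N2 and N3 are the ring nitrogens, and neither nitrogen bears a substituent. The right side holds two molecules: the carbene `F[C]COc1ccccc1` and dinitrogen, `N#N`.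

Two bonds break: C6-N3 breaks and C6-N2 breaks, in the same step. Both are ring bonds, and both lie at the carbon that bears the fluorine. The product side has no bond between a pair of atoms that were unbonded in the reactant. No atom on either side is drawn with a formal charge. C6 is the carbene carbon of the organic product, and the phenyl ring and its oxygen stand one carbon away from it. N2 and N3 are the two atoms of the dinitrogen molecule, and N3-N2, drawn as a double bond in the ring, is drawn as a triple bond on the right.

The class is one in which one molecule becomes two; geometries, harmonic frequencies and energies are all computed at B3LYP-D3(BJ)/def2-SVP in the gas phase; both reaction energies are differences between the separate, relaxed molecules of the two sides, product side less reactant side; each species counts as an ideal gas at 1 atm, 298.15 K. This step has an electronic reaction energy of 13.7 kcal/mol; in free energy it stands at -1.0 kcal/mol: a correction of -14.7 kcal/mol. By itself the entropy term is -11.7 kcal/mol: each of the two products has translation and rotation of its own, where the one reactant had a single share; the rest of the correction, -3.0 kcal/mol, is zero-point energy and thermal enthalpy. Class aside, over 8,144 computed steps in which one molecule becomes two, none larger than 24 non-hydrogen atoms, the middle one of the corrections is -15.1 kcal/mol; four in five stay between -17.1 kcal/mol and -13.3 kcal/mol; without a class to go by, the estimate is the electronic reaction energy less 15.1 kcal/mol, give or take 2.0 kcal/mol. That margin comes from the steps counted, most of which lose a small molecule, and does not hold for every class: many steps that split a molecule take off about 18 kcal/mol. In this one class 107 steps are counted: median correction -14.3 kcal/mol, four fifths of them between -14.8 kcal/mol and -12.9 kcal/mol; this step lies inside that range. The class's rule gives a further step's reaction energy in free energy as its electronic reaction energy less 14.3 kcal/mol, give or take 1.4 kcal/mol, as far as that range reaches from the median; a margin here is on the correction alone, not on the reaction energy's own accuracy. On this step, by the count of molecules alone, 13.7 kcal/mol less 15.1 kcal/mol gives -1.4 kcal/mol, 0.4 kcal/mol from the computed -1.0 kcal/mol: inside the count's margin of 2.0 kcal/mol. The class's rule on this step: 13.7 kcal/mol less 14.3 kcal/mol gives -0.6 kcal/mol, 0.4 kcal/mol from the computed -1.0 kcal/mol, inside the class's margin of 1.4 kcal/mol; of the two rules neither lands nearer. This step's electronic reaction energy is better taken from ωB97M-V/def2-TZVP, which on the same geometries gives +6.7 kcal/mol.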